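The reactant `O=[S:9]1(=O)[CH2:2][CH:6]=[CH:5][C@@H:4]1c1cccc(F)c1` is a five-membered ring of one sulfur atom bearing two oxygens, four carbons and one double bond. Sulfur S9 has two carbon neighbours, and they differ. C2 is a methylene end with two hydrogens. C4 carries one hydrogen and a meta-fluorophenyl group, which puts the aryl ring directly on a carbon bonded to sulfur. The fluorine stands on that aryl ring, meta to the bond to C4, and is not among the atoms that react. Between the two carbons bonded to sulfur lie C6 and C5, joined by the double bond of the ring: C6 is the neighbour of C2, and C5 is the neighbour of C4.

The step as drawn is `O=[S:9]1(=O)[CH2:2][CH:6]=[CH:5][C@@H:4]1c1cccc(F)c1>>O=[S:9]=O.Fc1cccc(/[CH:4]=[CH:5]/[CH:6]=[CH2:2])c1`. The step drawn here, read from left to right, is a cheletropic loss of sulfur dioxide from a 3-sulfolene to a diene. C2-S9 and C4-S9 break. The sulfur leaves with its two oxygens as `O=S=O`, and the four carbons remain as the chain of the diene `[CH2:2]=[CH:6]/[CH:5]=[CH:4]/c1cccc(F)c1`, with the aryl ring still on C4. C2-C6 and C5-C4 rise to double bonds, and C6-C5 drops to a single bond. C4 is the one stereocentre of the reactant as drawn; in the diene it is a doubly bonded carbon, and the C5-C4 double bond is drawn trans.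

From these structures alone, one would expect the two carbon-sulfur bonds to behave differently. Only C4-S9 stands at a benzylic position. The forecaster reasoned that this benzylic bond would be the weaker of the two. It argued that radical or partial positive character at a stretched C4-S9 would spread into the aryl ring. C4-S9 should therefore change before C2-S9. The forecaster pictured a path in two stages under a single barrier. The first stage should be dominated by the cleavage of C4-S9 and by growing conjugation with the ring. The second should bring the release of C2-S9. The transition state should stand roughly midway between reactant and product in overall geometry. The forecaster argued that the carbon-sulfur bonds would be strong and that the gain in conjugation would come only late on the path. It expected the benzylic position to lower the barrier somewhat.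

With these expectations stated, the path can be followed from the reactant end to the product end. Each point on it is described by its energy and by the two carbon-sulfur bonds. The level is B3LYP-D3(BJ)/def2-SVP in the gas phase and the energies are given in electronic energy, unless something else is named; a barrier is counted from the minimum at the reactant end of the path. The bond orders are of Wiberg's kind, in the IAO basis.

On the climb, the things to look at in the molecule are the two bonds to S9 and their bond orders. At 25% of the stretch of the path in which the bonds change the electronic energy at B3LYP-D3(BJ)/def2-SVP in the gas phase is 10.5 kcal/mol above the minimum at the reactant end of the path, with C2-S9 at 1.94 Å (bond order 0.65), C4-S9 at 2.17 Å (0.49).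

The next thing to locate is the top of the barrier. Where does the transition state lie? The transition state lies at 47% of the stretch of the path in which the bonds change. As for the position of the saddle point, the blind forecast that the transition state would be central holds: judged by how far the bond changes have come, the transition state is central.

How high is that saddle point? The climb comes out as a barrier of 15.7 kcal/mol in electronic energy above the minimum at the reactant end of the path at B3LYP-D3(BJ)/def2-SVP in the gas phase. Beside it stands a barrier of 29.4 kcal/mol in electronic energy above the minimum at the reactant end of the path at ωB97M-V/def2-TZVP//B3LYP-D3(BJ)/def2-SVP in the gas phase. The blind forecast of 31.0 kcal/mol for the barrier in electronic energy above the minimum at the reactant end of the path at B3LYP-D3(BJ)/def2-SVP in the gas phase was 15.3 kcal/mol too high.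

Attention now turns to the two carbon-sulfur bonds themselves. Do they change one after the other? C4-S9 is half changed at 40% of the stretch of the path in which the bonds change. C2-S9 is half changed at 49% of that stretch. The blind forecast that C4-S9 would change before C2-S9 along the path has the numbers leaning in its favour: they put C4-S9 ahead, though not by enough on every measure for a firm call. Next, the shape of the path: the forecast that the path would run in two stages does not hold: the path has a single stage.

Beyond the transition state, the same two bonds to S9 are the ones to read. At 98% of the stretch of the path in which the bonds change the electronic energy at B3LYP-D3(BJ)/def2-SVP in the gas phase is 4.8 kcal/mol above the minimum at the reactant end of the path, with C2-S9 at 2.89 Å (bond order 0.06), C4-S9 at 2.83 Å (0.05). At 98% of that stretch the path is not yet at its end: the energy there lies 6.9 kcal/mol above the minimum at the product end of the path. The step has a reaction energy of -2.1 kcal/mol in electronic energy between the minima at the two ends of the path at B3LYP-D3(BJ)/def2-SVP in the gas phase. For steps of this kind the more reliable ωB97M-V/def2-TZVP puts the reaction energy about 13 kcal/mol higher than B3LYP-D3(BJ)/def2-SVP does, which would make it about +11 kcal/mol for this step. In electronic energy the step is therefore uphill, not downhill.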